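`N#Cc1ccc([N:5]=[N+:7]=[N-:8])cc1.C/[CH:4]=[CH:9]/OC(F)(F)F`

Five atoms make the ring at the saddle point: C4, N5, N7, N8 and C9. I want the whole step in front of me. The step as drawn: `N#Cc1ccc([N:5]=[N+:7]=[N-:8])cc1.C/[CH:4]=[CH:9]/OC(F)(F)F>>C[C@H:4]1[N:5](c2ccc(C#N)cc2)[N:7]=[N:8][C@@H:9]1OC(F)(F)F`

Now I read it. One partner is `N#Cc1ccc([N:5]=[N+:7]=[N-:8])cc1`. N5 carries the benzene ring, and that ring carries a cyano group. N5, N7 and N8 form a chain. The other partner is `C/[CH:4]=[CH:9]/OC(F)(F)F`. C4 carries a methyl group. C9 carries the trifluoromethoxy group through its oxygen. In the product, N5 is bonded to C4 and N8 is bonded to C9. Two bonds form: N5-C4 and N8-C9. C4-C9 drops to a single bond. N5-N7 drops to a single bond. The product ring has five members.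

The step drawn here, read from left to right, is a 1,3-dipolar cycloaddition of an azide to an alkene.

Next I fix the geometry. The saddle point and the minima on both sides were optimised at B3LYP-D3(BJ)/def2-SVP. Every other level here is a single point on those geometries. How high is the barrier at the level of the geometries? What do the other levels give for this one saddle point? How large is each shift? Unless the sentence names something else, read every energy as electronic energy at B3LYP-D3(BJ)/def2-SVP in the gas phase and every barrier as measured from the separated molecules.

I begin with the level that found the saddle point. The calculation gives a 16.2 kcal/mol barrier above the separated molecules, in electronic energy at B3LYP-D3(BJ)/def2-SVP in the gas phase. Now I change the basis set alone. The saddle point then carries a 14.2 kcal/mol barrier above the separated molecules, in electronic energy at B3LYP-D3(BJ)/6-31G(d)//B3LYP-D3(BJ)/def2-SVP in the gas phase. I stay with that basis set and change the functional. That leaves the step with a 23.1 kcal/mol barrier above the separated molecules, in electronic energy at B3LYP/6-31G(d)//B3LYP-D3(BJ)/def2-SVP in the gas phase. I return to the basis set of the geometries and take another functional. This single point yields a 20.8 kcal/mol barrier above the separated molecules, in electronic energy at ωB97X-D/def2-SVP//B3LYP-D3(BJ)/def2-SVP in the gas phase.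

Now the two ends of the step. Where does the product lie against the separated reactants? I keep the same order of levels. The step starts from a reaction energy of -28.2 kcal/mol between the separate, relaxed molecules of the two sides, in electronic energy at B3LYP-D3(BJ)/def2-SVP in the gas phase. Second in my order stands a reaction energy of -30.2 kcal/mol between the separate, relaxed molecules of the two sides, in electronic energy at B3LYP-D3(BJ)/6-31G(d)//B3LYP-D3(BJ)/def2-SVP in the gas phase. Third comes a reaction energy of -22.5 kcal/mol between the separate, relaxed molecules of the two sides, in electronic energy at B3LYP/6-31G(d)//B3LYP-D3(BJ)/def2-SVP in the gas phase. Fourth comes a reaction energy of -35.0 kcal/mol between the separate, relaxed molecules of the two sides, in electronic energy at ωB97X-D/def2-SVP//B3LYP-D3(BJ)/def2-SVP in the gas phase.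

Back to the saddle point. I now set each barrier against the level of the geometries, one at a time. I take the change of basis set to begin with: from B3LYP-D3(BJ)/def2-SVP to B3LYP-D3(BJ)/6-31G(d)//B3LYP-D3(BJ)/def2-SVP the barrier, counted from the separated molecules, falls by 2.0 kcal/mol; both barriers are in electronic energy in the gas phase. I go on to the next single point, where from B3LYP-D3(BJ)/def2-SVP to B3LYP/6-31G(d)//B3LYP-D3(BJ)/def2-SVP the barrier, counted from the separated molecules, rises by 6.9 kcal/mol; both barriers are in electronic energy in the gas phase. I finish with the remaining single point, where from B3LYP-D3(BJ)/def2-SVP to ωB97X-D/def2-SVP//B3LYP-D3(BJ)/def2-SVP the barrier, counted from the separated molecules, rises by 4.6 kcal/mol; both barriers are in electronic energy in the gas phase.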